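Trust the drawing and nothing else yet: `CN(C)[C:8](=[CH2:1])[CH2:9][N+:4](C)(C)[O-:2]>>CN(C)[C:8]([CH2:1][O:2][N:4](C)C)=[CH2:9]`. On the left, C8 carries a dimethylamino group and stands between two methylene carbons: C1, joined to it by a double bond, and C9, joined to it by a single bond. C9 is bonded to N4, which bears two methyl groups and a formal positive charge; O2 sits on N4 with a formal negative charge. The chain of atoms runs O2, N4, C9, C8, C1, and as drawn O2 and C1 share no bond. On the right, O2 is bonded to both C1 and N4, N4 keeps its two methyl groups, the dimethylamino group stays on C8, and neither N4 nor O2 carries a formal charge. So C1-O2 forms and C9-N4 breaks, and C1-C8 drops to a single bond and C8-C9 rises to a double bond.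

The step drawn here, read from left to right, is a [2,3]-Meisenheimer rearrangement of an allylic amine oxide.

For anything past the drawing, the word goes to the calculation. What follows is electronic energy at B3LYP-D3(BJ)/def2-SVP in the gas phase, with each barrier counted from the minimum at the reactant end of the path, wherever nothing else is named. The bond orders are of Wiberg's kind, in the IAO basis.

How far apart do C1 and O2 stand at the opening of the stretch in which the bonds change, and what bond order has C9-N4 there? 2% into the stretch of the path in which the bonds change, the electronic energy at B3LYP-D3(BJ)/def2-SVP in the gas phase stands at 4.9 kcal/mol above the minimum at the reactant end of the path; C1-O2 is 2.75 Å long (bond order 0.03), C9-N4 is 1.63 Å long (0.79).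

Where does the transition state lie? 58% of the stretch of the path in which the bonds change lies before the transition state. How high is it? The calculation gives a barrier that comes to 12.7 kcal/mol in electronic energy above the minimum at the reactant end of the path at B3LYP-D3(BJ)/def2-SVP in the gas phase. Set beside it stands a barrier that comes to 24.7 kcal/mol in electronic energy above the minimum at the reactant end of the path at ωB97M-V/def2-TZVP//B3LYP-D3(BJ)/def2-SVP in the gas phase.

Do C1-O2 and C9-N4 change together or one after the other? Along the path C9-N4 changes before C1-O2. And by what point on the stretch has each bond gone through the middle of its change? C9-N4 has made half of its change by 39% of the stretch of the path in which the bonds change, and C1-O2 has made half of its change by 70% of that stretch.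

Which of the two is further along at the saddle point itself? At the transition state, C9-N4 is further along than C1-O2. And how much of the change is done there? The two forming and breaking bonds have made 52% of their change in bond order at the transition state, on average: by that measure (under 40% early, over 60% late) it is central; where it lies on the way, in per cent of the stretch, is another measure.

What is left of C9-N4 at the close of the stretch, and what has C1-O2 become? 98% into the stretch of the path in which the bonds change, the electronic energy at B3LYP-D3(BJ)/def2-SVP in the gas phase stands at 0.3 kcal/mol below the minimum at the reactant end of the path; C1-O2 is 1.50 Å long (bond order 0.88), C9-N4 is 2.61 Å long (0.03). From the point at 98% of that stretch the energy has 20.1 kcal/mol yet to fall to the minimum at the product end of the path. The step as drawn carries a -20.4 kcal/mol reaction energy in electronic energy between the minima at the two ends of the path at B3LYP-D3(BJ)/def2-SVP in the gas phase.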